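Let us stand at the board with what the forecaster could see: the drawn structures, the bonds that change, and what is asked. It could see no number of the calculation. We draw the step as `CSc1c(N2CCN(C)CC2)nc(n[c:4]1[Cl:5])NCc1c(cccc1)Cl.[n-:7]1cccc1>>n1c(c(SC)[c:4](nc1NCc1ccccc1Cl)-[n:7]1cccc1)N1CCN(C)CC1.[Cl-:5]`.

The change drawn is an attack of an anionic nucleophile at an aromatic carbon that carries a halogen.

The substrate is built on a six-membered ring with two ring nitrogens. Around that ring stand a methylthio group, a methylpiperazinyl group and a benzylamino group, whose own aromatic ring bears a chlorine. The pyrrolide is a five-membered ring with its negative charge drawn on N7. The other chlorine, Cl5, is bonded to C4. In the products C4-N7 forms and C4-Cl5 breaks.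

Now the forecaster's reasoning. The forecaster reasoned that the ring nitrogens would activate C4. It thought that the piperazinyl and benzylamino groups would push electron density into the ring. The pyrrolide was thought to be a delocalized, soft anion and only a moderate nucleophile. The forecaster expected the anion to be strongly bound against the amine hydrogen of the benzylamino group. It reasoned that reaching C4 would give up much of that binding. The forecaster concluded that this loss and the deactivated ring would raise the barrier. The forecaster expected a forming C4-N7 bond at the transition state that would be long beside a normal bond between these atoms. It reasoned that C4-Cl5 should be moderately stretched beyond its usual length.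

That is everything we can draw from the structures, and now we turn to the calculation.

The source of both energies and geometries is OrbMol v2, a neural network potential.

Barriers count from the two partners' complex, in gas-phase electronic energy, save where noted.

We write the overall energy of the step on the board, a reaction energy of -34.0 kcal/mol from the first minimum to the last, the products lying together as one complex. Next to it goes the question we care about most, and the calculation answers with a barrier of 9.5 kcal/mol. The barrier rests on one starting conformer.

The blind guess of 20.0 kcal/mol for the barrier turned out 10.5 kcal/mol too high.

Now we look at the two changing bonds in turn. GFN2-xTB supplied the Wiberg bond orders and the charges.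

For the bond to nitrogen, we write down a C4-N7 bond order of 0.34 in the transition state beside a C4-N7 distance of 2.09 Å in the transition structure.

The guess of 1.88 Å for C4-N7 turned out 0.21 Å too short.

For the bond to chlorine, we begin with C4-Cl5 of length 1.74 Å at the path's reactant end. Across from it we write a C4-Cl5 bond order of 0.93 at the saddle and a C4-Cl5 distance of 1.76 Å at the transition state.

The forecast of 2.12 Å for C4-Cl5 came out 0.36 Å too long. The potential was built to copy ωB97M-V/def2-TZVPD. To match DFT on similar steps, the energy of the saddle point was lowered by three tenths of a kcal/mol.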